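`O=C(C[C:1]#[N:11])[CH2:14][NH2:9]` going to `[H]/[N:9]=[CH:14]\C(=O)C/[CH:1]=[N:11]/[H]` is the first reaction, and `C[C:2](N[C:8](=O)[O:5]N)=[CH2:3]` going to `C[C:2]1([CH2:3][O:5]N)N[C:8]1=O` is the second reaction. Nothing is granted here that cannot be checked against those drawings, atom by atom.

Start with the starting structure of the first reaction. It is an open chain with a ketone carbonyl at its centre. On one side of that carbonyl stands a methylene carbon carrying a cyano group, whose carbon is C1 and whose nitrogen is N11. On the other side stands C14, a methylene carbon that bears the amino group with N9. Two hydrogens are named here for the atoms they start on: H14 sits on C14, and H9 sits on N9.

Now the starting structure of the second reaction. It is an open chain too, and its double bond C2-C3 stands at one end. C3 is a terminal methylene carbon. C2 carries a methyl group and an unlabelled nitrogen, and that nitrogen joins C2 to C8. C8 is a carbonyl carbon that also bears O5, and O5 in turn carries an amino group.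

What must change in the first reaction? Compare the two sides of the arrow. C14-H14 breaks and N9-H9 breaks. C1-H14 forms and N11-H9 forms. That is two bonds that form and two that break, and each named hydrogen crosses from the amino end of the chain to the cyano end. C14-N9 rises to a double bond, and C1-N11 drops from a triple to a double bond. Check the valences. C1 starts with its triple bond and its bond to the methylene carbon; it ends with a double bond, that same single bond and H14, which still makes four. N11 ends with a double bond and the former H9. N9 gives up H9 and keeps its other hydrogen. The product holds two carbon-nitrogen double bonds that were absent at the start, with the ketone carbonyl still between them, and its chain is still open. At the transition state the reacting atoms form a ring of six atoms: C1, N11, H9, N9, C14 and H14.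

The second reaction gets the same audit. C8-O5 breaks. C3-O5 forms. C8-C2 forms, and C2-C3 drops to a single bond. That is two bonds that form and one that breaks. O5 starts bonded to C8 and to its amino nitrogen, and ends bonded to C3 and to that same nitrogen. C8 swaps O5 for C2 and keeps four bonds. C2 ends bonded to its methyl carbon, the unlabelled nitrogen, C8 and C3. The product has a ring of three atoms: C2, the unlabelled nitrogen and C8, with the carbonyl still on C8. Its side chain on C2 runs through C3 and O5 to the amino group. At the transition state the reacting atoms form a ring of four atoms: C8, C2, C3 and O5.

Side by side, the drawings share some features: each keeps a carbonyl group through the change, and each holds two nitrogens. They part at several points. The first reaction ends as an open chain and the second reaction ends with a ring. The first reaction loses its cyano group and its amino group on carbon, while the second reaction loses its carbon-carbon double bond and keeps its amino group on O5. Those are a few of the points of contrast, and the reader can find others.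

Checked atom by atom against the drawings, in the first reaction a hydrogen is among the atoms whose bonds form or break, in the second reaction none is; both start from one molecule and end as one; the two are paired because their electronic barriers lie within 5.0 kcal/mol, their heavy atoms within three, they share no molecule and are not of one class.

All barriers here stand at ωB97M-V/def2-TZVP on geometries from B3LYP-D3(BJ)/def2-SVP in the gas phase; each barrier is counted from the minimum at the reactant end of the path. A frequency calculation at B3LYP-D3(BJ)/def2-SVP gives the zero-point and thermal terms; the temperature is 298.15 K.

The first reaction's barrier in kcal/mol: electronic energy 95.0; with zero-point energy 90.5; enthalpy 89.5; free energy (harmonic, 1 atm) 92.2; free energy (low modes after Grimme, 1 M) 91.7.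

For the second reaction, in kcal/mol: 90.9 in electronic energy, 88.7 with zero-point energy, 88.0 as an enthalpy, 90.8 as a free energy (harmonic, 1 atm), 89.9 as a free energy (low modes after Grimme, 1 M).

A move of the standard state from 1 atm to 1 M changes neither free-energy barrier: one species goes in and one saddle point comes out in each reaction. The low modes' treatment after Grimme moves the first reaction's barrier by about -0.5 and the second's by about -1.0 kcal/mol in the last step, apart from the standard state.

In electronic energy the first reaction's barrier is the higher by 4.1 kcal/mol, in free energy (low modes after Grimme, 1 M) by 1.8 kcal/mol: the gap has shrunk by 2.3 kcal/mol. Step by step, the first reaction's barrier less the second's changes by -2.3 with zero-point energy, by -0.3 on the way to enthalpy, by -0.1 on the way to free energy and by +0.4 kcal/mol in the last step; a plus raises the first reaction's barrier against the second's. Of the four steps zero-point energy moves the gap most; among pairs of this kind (a hydrogen at the changing bonds in one reaction alone; both from one molecule to one) chosen as this one is, computed alike, in which one step leads at all, it is that step in 74 of every 100. With zero-point energy the first reaction's barrier changes by -4.5 and the second reaction's by -2.2 kcal/mol: the lower step is the first reaction's.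

As drawn, N9-H9, a bond that breaks, sits in the amino group on C14, next to the ketone carbonyl. As drawn, the first reaction starts with six bonds to hydrogen, the second with eight. Above 2,500 cm-1 the first reaction has six modes in the reactant and four at the saddle point, the second eight and eight; in both the first count equals the number of bonds to hydrogen atoms; C14-H14 and N9-H9, the two bonds to hydrogen that break in the first reaction, stand beside two such modes that are missing at its saddle point; the second reaction has no bond to hydrogen that breaks and keeps every such mode.

Of the two zero-point steps the modes above 2,500 cm-1 give -9.7 in the first reaction and -0.5 kcal/mol in the second, the lower in the first reaction; all other modes together give +5.2 in the first and -1.7 kcal/mol in the second.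

The zero-point step is the lower where a hydrogen is among the atoms whose bonds form or break, as in 79 of 100 pairs of this kind; here every pair of the kind is counted, whichever step leads, and only the two zero-point steps are compared.

The modes above 2,500 cm-1 are the stretches of the bonds to hydrogen; in the first reaction the two bonds to hydrogen that break have no such stretch at the saddle point, and these stretches' zero-point energy comes off the barrier; all other modes together close again 6.9 kcal/mol of the gap of 9.2 kcal/mol that the modes above 2,500 cm-1 put between the two zero-point steps.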